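What did the forecaster have to go on? It had the drawn structures, the bonds that change, the method and the medium, and no number from any calculation. The reactant is `[H]/N=[CH:1]/[O:4][CH:8]=O`, and the product side holds `N=[CH2:1]` and `O=[C:8]=[O:4]`.

What do the drawings demand? C1-H8 forms, while C8-H8 breaks and C1-O4 breaks. The atoms C1, O4, C8 and H8 make a ring of four atoms at the transition state.

How did the forecaster reach its barrier? The forecaster reasoned that so small a ring would force the hydrogen off the line of either carbon partner and would bend the angles at C8 and O4. It expected such a geometry to be costly even with stable products. The forecaster thought that the departing fragment, heading toward carbon dioxide, would weaken the bond from C8 to H8. It also reasoned that C1 should accept a hydrogen of hydride character readily. The forecaster judged that these helps would ease the transfer, but that they would leave the geometric cost in place.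

How did it picture the saddle point? The forecaster expected the bond from C8 to H8 to be stretched yet still present. It pictured the new bond from C1 to H8 as partly made, and it expected the bond from C1 to O4 to be stretched yet partly intact.

What does the geometry of the saddle point look like? The calculation gives C1-H8 at 1.54 Å and C8-H8 at 1.27 Å and C1-O4 at 1.98 Å at the transition state. For reference, the calculation has C8-H8 at 1.10 Å in the reactant as the data set optimised it and C1-O4 at 1.39 Å. The new bond to hydrogen appears as C1-H8 at 1.10 Å in the products as the data set optimised them together. The vibrational analysis of the saddle point gives a single imaginary frequency of 969i cm-1.

How far has each bond changed there? A word on definitions: charges are IAO charges and bond orders are Wiberg bond orders in the IAO basis, at B3LYP-D3(BJ)/def2-SVP on the data set's geometries. On the three bonds in turn: C1-H8 has made 29% of its change in bond order at the transition state, C8-H8 has made 39% of its change in bond order, and C1-O4 has made 68% of its change in bond order. As for the mean, on average the three forming and breaking bonds stand at 45% of their change in bond order. The calculation also assigns a bond order of 1.42 for O4-C8 and a synchronicity of 0.75 at the transition state.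

Where does the charge sit? On the oxygen of the ring the calculation finds a charge of -0.30 e on O4 in the reactant as the data set optimised it and a charge of -0.45 e on O4 at the transition state. On the hydrogen it finds a charge of 0.13 e on H8 in the reactant as the data set optimised it and a charge of 0.04 e on H8 at the transition state.

How high is the barrier? On conventions: what follows is enthalpy at B97-D3/def2-mSVP in the gas phase wherever nothing else is named, with each barrier counted from the reactant as the data set optimised it. The energies at B97-D3/def2-mSVP are those of the data set of Grambow, Pattanaik and Green; the set checked that the motion of the imaginary mode fits the bonds that change and reports no path followed down from the saddle point; bond orders, charges and any energy named at B3LYP-D3(BJ)/def2-SVP are ours, on the data set's geometries. The calculation gives a 55.1 kcal/mol barrier in enthalpy at B97-D3/def2-mSVP in the gas phase (above the reactant as the data set optimised it). Between the two sides it gives a reaction energy of -16.5 kcal/mol in enthalpy at B97-D3/def2-mSVP in the gas phase (between the two sides as the data set optimised them). For the back reaction it gives a 71.6 kcal/mol reverse barrier in enthalpy at B97-D3/def2-mSVP in the gas phase (above the products as the data set optimised them together, as one complex).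

What became of each guess? On the height: the blind forecast of 52.0 kcal/mol for the barrier in enthalpy at B97-D3/def2-mSVP in the gas phase (above the reactant as the data set optimised it) came out 3.1 kcal/mol too low. On the position of the saddle point: the blind forecast that the transition state would be central holds: the saddle point is central. On the new bond to hydrogen: the blind forecast of 1.45 Å for C1-H8 at the transition state came out 0.09 Å too short, which counts as a hit. On the carbon-oxygen bond: the forecast of 1.85 Å for C1-O4 came out 0.13 Å too short, which counts as a hit.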